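Every bond stays in place on both sides of this step, and every atom keeps its partners. Start and end share one drawing. `COC(=O)c1o[n:5][c:7](-[c:4]2[cH:3]ccc[c:9]2[O:8]Cc2ccc(Br)cc2)[c:6]1[C:2](=O)OC` I read it from the left. A methyl ester sits on an isoxazole ring, on the carbon beside the ring oxygen. Its neighbour C6 carries another methyl ester through C6-C2. Then comes C7, bonded to N5 of the ring. C7 holds a benzene ring through C4-C7. On that benzene ring, C9 carries O8, and O8 leads through a methylene to a para-bromophenyl ring.

Coordinates and energies are those of OrbMol v2, which is a neural network potential. I fix my eye on C4-C7, which joins the isoxazole to the benzene ring. The motion is a turn around the bond linking two aromatic rings, through the plane. Around C4-C7, C6 bears an acyl carbon, N5 is bare, C9 bears an ether oxygen and C3 bears a hydrogen.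

The drawing stops there, and it leaves me with questions. Which edge of the benzene ring meets which edge of the isoxazole at the top? How far does one ring stand turned against the other at each point? Does the axis itself stretch? Which contact is tightest on each edge? Does the ester on C6 stay still while the rings pass? How much does the top cost, and do start and end differ?

I take them in turn. One matter of route comes first. A second flat form, C9 beside C6, was left out. I follow the remaining path. At the top C9 faces N5 and C3 faces C6. The torsion C9-C4-C7-C6 is -179° at the top. The twist of one ring against the other is about 85° at the outset, 2° at the top and about 55° at the finish.

I turn to the lengths and angles at the joint. C4-C7 keeps the value 1.48 Å from start to end. At the outset the angle C4-C7-N5 is 121°, at the top 123°, at the finish 121°. Then I check each edge of the passing rings. On the edge where C9 faces N5, the closest contact at the top is O8···N5 at 2.60 Å. On the edge where C3 faces C6, the closest contact at the top is H3···C2 at 2.29 Å. I look past the rings for a moment. The group joined through C6-C2 turns as well.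

That settles the shape, and I turn to the energies. Barriers start from the first minimum, as gas-phase electronic energy, save where noted. The path crosses a saddle point 5.1 kcal/mol above the start in electronic energy, and the thermal correction gives a free energy barrier of 5.6 kcal/mol at 298 K (low modes after Grimme). The path was traced from a single initial conformer. Last I compare the two ends. The end minus the start is 0.9 kcal/mol in electronic energy, too little to call one the lower. In free energy at 298 K the end lies at 0.9 kcal/mol against the start. I note where these values come from. The potential approximates ωB97M-V with def2-TZVPD.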